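Which bonds change in the step `FC(F)(F)CO[C@]([NH+:2]1CCCC1)(C[C@@H](C1C(C)(C[C@@H](O)CC=1C)C)O)[O-:4].[nH:10]1[c:9](=[O:8])cccc1>>CC1=C([C@@H](O)C[C@@]([N:2]2CCCC2)(OCC(F)(F)F)[OH:4])C(C)(C)C[C@H](C1)O.c1[c:9]([n:10]ccc1)[OH:8]`, what does its transition state look like, what is the barrier, and where does the step come out?

O4 bears a formal negative charge, and N2 bears a formal positive charge together with H2. O4 and N2 are bonded to the same carbon, which also carries the oxygen of the trifluoroethoxy group. N2 is the nitrogen of the pyrrolidine ring. In the pyridone, N10 bears H10 and is bonded to C9, which carries O8 as a carbonyl oxygen. Two bonds form, O4-H10 and H2-O8. Two bonds break, N2-H2 and N10-H10. In the product, O4 and N2 are neutral and O8 is a hydroxyl oxygen on C9, so O8-C9 becomes single. The drawing shows a proton relay via 2-pyridone which converts a zwitterionic tetrahedral adduct into the neutral form.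

The forecaster reasoned that O4 was a strong base and that the proton on N2 was acidic. It expected the main cost of the barrier to lie in compressing the cyclic array and in briefly losing the amide character of the pyridone. The forecaster reasoned that O4 would drive the event as the most basic site, so H10 should be largely transferred at the saddle point. The transfer of H2 should lag because O8 should gain basicity only after N10 lost H10. H2 should stay mostly on N2 yet reach toward O8 in a short, strong contact.

Now the lengths, taken picture by picture. The reactant side shows an N2-H2 separation of 1.05 Å at the reactant end and N10-H10 measuring 1.05 Å at the path's reactant end. The saddle point has O4-H10 of length 1.15 Å and H2-O8 at 1.40 Å and N2-H2 at 1.13 Å and N10-H10 at 1.36 Å at the saddle. The product side shows O4-H10 at 1.00 Å at the path's end and H2-O8 measuring 1.00 Å in the path's last minimum. The blind guess of 1.15 Å for O4-H10 at the saddle was right to the printed digit. The forecast of 1.40 Å for H2-O8 was right to the printed digit.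

Bond orders give a second view of the same saddle point. GFN2-xTB provided the Wiberg bond orders. The forming bonds carry an O4-H10 bond order of 0.52 in the transition state and an H2-O8 bond order of 0.25. The breaking bonds carry an N2-H2 bond order of 0.63 and an N10-H10 bond order of 0.35. The carbonyl bond of the pyridone carries an O8-C9 bond order of 1.35.

That leaves the energies. Both energies and geometries come from the neural network potential OrbMol v2. The measure is gas-phase electronic energy, from the minimum on the reactant side, save where noted; at the reactant end the molecules lie together as a single complex. The calculation returns a 5.9 kcal/mol barrier. The blind guess of 3.0 kcal/mol for the barrier came out 2.9 kcal/mol too low. Where the step comes out is given by a reaction energy of 0.3 kcal/mol from the first minimum to the last, where the products remain together as one complex. The path began from one initial conformer. The potential was trained to match ωB97M-V in def2-TZVPD. To match DFT on like steps, the energy of the saddle point was lowered by three tenths of a kcal/mol.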